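`C[CH3:6].O[C:9]1(O)[O:5][CH2:4]1`

Two bonds have to be made, C4-H6 and C6-C4, and three have to be broken, C6-H6, C4-C9 and C4-O5. The partners are ethane, `C[CH3:6]`, and a three-membered ring of two carbons and one oxygen, `O[C:9]1(O)[O:5][CH2:4]1`. In that ring C4 is a methylene carbon, joined to C9 and to O5, and C9 carries two hydroxyl groups. The products are `O[C:9](O)=[O:5]` and `C[CH2:6][CH3:4]`.

Read from the drawings, C4 leaves the ring altogether. It ends up between C6 and H6, two atoms that were bonded to each other in ethane. What remains of the ring is C9 with O5, and C9-O5 rises to a double bond in the carbonic acid that is drawn as product.

Several things are open. Do the five bonds change in a single sweep of the path? Does any of them go ahead of the others? Where on the path is the transition state, and how high is it?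

Two conventions are needed for the walk along the path. For the bonds, by bond order is meant the Wiberg bond order in the IAO basis. For the energies, the level is B3LYP-D3(BJ)/def2-SVP in the gas phase and the energies are given in electronic energy, unless something else is named; a barrier is counted from the complex of the two partners.

The walk begins on the reactant side, with an eye on the two ring bonds at C4 and on the distance from C4 to the atoms of ethane. In the computed path, at 24% of the stretch of the path in which the bonds change the electronic energy at B3LYP-D3(BJ)/def2-SVP in the gas phase is 41.6 kcal/mol above the complex of the two partners, with C4-H6 at 1.65 Å (bond order 0.12), C6-C4 at 2.35 Å (0.12), C6-H6 at 1.12 Å (0.82), C4-C9 at 1.49 Å (0.93), C4-O5 at 1.99 Å (0.57).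

Which bonds of the list can be put in an order? As for the ring bond to oxygen and the bond to hydrogen in ethane, along the path C4-O5 changes before C6-H6. For the two ring bonds at C4, along the path C4-O5 changes before C4-C9. On the shape of the whole change, along the path the bonds change in one stage.

Where is the top? According to the calculation, the transition state lies at 64% of the stretch of the path in which the bonds change. By the measure of the bonds, judged by how far the bond changes have come, the transition state is central.

How high is the top? The path's own level yields a barrier in electronic energy above the complex of the two partners at B3LYP-D3(BJ)/def2-SVP in the gas phase that comes to 62.1 kcal/mol. A single-point energy on the same geometries gives a barrier in electronic energy above the complex of the two partners at ωB97M-V/def2-TZVP//B3LYP-D3(BJ)/def2-SVP in the gas phase that comes to 62.3 kcal/mol.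

What remains is a look beyond the top, toward the products. The things to watch there are H6 between its two carbons, the contact of C6 with C4, and what is left of the link between C4 and C9. On that side, at 74% of the stretch of the path in which the bonds change the electronic energy at B3LYP-D3(BJ)/def2-SVP in the gas phase is 57.8 kcal/mol above the complex of the two partners, with C4-H6 at 1.18 Å (bond order 0.60), C6-C4 at 1.79 Å (0.69), C6-H6 at 1.42 Å (0.23), C4-C9 at 1.85 Å (0.46), C4-O5 at 2.46 Å (0.09).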